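Which bonds have to form, and which have to break, in `CC(=O)[N-:1][N+:4](C)=[CH2:6].C[C:8]#[C:7]C=O>>CC(=O)[N:1]1[N:4](C)[CH2:6][C:8](C)=[C:7]1C=O`? C6-C8 and N1-C7 form, and no bond breaks outright. As drawn, from left to right, this step is a 1,3-dipolar cycloaddition of an azomethine imine to an alkyne. Take the azomethine imine, `[CH2:6]=[N+:4](C)[N-:1]C(C)=O`. What do you see at its reacting atoms? N1 carries the negative formal charge and an acetyl group. N4, its neighbour, carries the positive formal charge and a methyl group, and it is double-bonded to C6, a methylene end with two hydrogens. And the other molecule, `C[C:8]#[C:7]C=O`? It is an alkyne with an aldehyde group: C7 and C8 are joined by the triple bond, C7 carries the formyl group, and C8 carries a methyl group. Now look at the product, `CC(=O)[N:1]1[C:7](C=O)=[C:8](C)[CH2:6][N:4]1C`. You have one neutral molecule built on a five-membered ring of N1, N4, C6, C8 and C7, with both formal charges gone. What has become of the multiple bonds you started with? C6-N4 drops to a single bond, and C8-C7, triple in the alkyne, is a double bond in the ring. Which end of the alkyne is joined to which end of the azomethine imine? The formyl-bearing C7 is the one on N1, and the methyl-bearing C8 is the one on the methylene carbon C6. All energies are electronic energies in the gas phase; by reaction energy is meant the difference between the separate, relaxed molecules of the two sides; only the level of the energy changes: the geometries are those of B3LYP-D3(BJ)/def2-SVP. This step's reaction energy is -65.7 kcal/mol at B3LYP-D3(BJ)/def2-SVP and -64.5 kcal/mol at ωB97M-V/def2-TZVP; that is a shift of +1.2 kcal/mol. In this class, with 137 steps counted, shifts run from +0.7 kcal/mol to +2.8 kcal/mol in eight cases of ten, with a median of +1.7 kcal/mol; among those counted, this step lies inside that span. On a further step of the class, add 1.7 kcal/mol to the value at B3LYP-D3(BJ)/def2-SVP, and the result estimates its reaction energy at ωB97M-V/def2-TZVP, with a margin of 1.1 kcal/mol (how far the span above reaches from its median); that margin is on the change of level alone. This step by the rule: -65.7 kcal/mol plus 1.7 kcal/mol comes to -64.0 kcal/mol; the value computed at ωB97M-V/def2-TZVP is -64.5 kcal/mol; 0.5 kcal/mol apart, inside the margin.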